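Start with what is drawn, `COC[CH2:3][OH:9].C[C:7](CF)=[O:1]>>COC[CH:3]=[O:9].C[C@@H:7](CF)[OH:1]`, and look at what sits on the reacting atoms. In the left-hand molecule, C3 carries the hydroxyl oxygen O9 and the hydrogen H3, and H9 sits on O9. The neighbour of C3 is a methylene group, and that group bears a methoxy group. In the other molecule, C7 is the carbonyl carbon, double-bonded to O1, and it carries a methyl group and a fluoromethyl group.

What has to change? Two bonds form, H3-C7 and H9-O1. Two bonds break, H3-C3 and O9-H9. C3-O9 rises to a double bond, and C7-O1 drops to a single bond. The step drawn here, read from left to right, is an uncatalysed transfer of two hydrogens from an alcohol to a carbonyl group.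

Now you can put your questions. How high is the barrier of this step? Is that one number, or several? And where does the step lead?

You need a convention before you can quote anything: the level is ωB97M-V/def2-TZVP//B3LYP-D3(BJ)/def2-SVP in the gas phase, the energies are given in electronic energy and a barrier is counted from the separated molecules, unless something else is named. How high, then? This saddle point has a barrier of 31.7 kcal/mol in electronic energy above the separated molecules at ωB97M-V/def2-TZVP//B3LYP-D3(BJ)/def2-SVP in the gas phase.

Is that the one number for this saddle point? You can quote several, all of them correct, and the level of theory is the place to begin. On the geometries optimised at B3LYP-D3(BJ)/def2-SVP, the saddle point's and those of the minima on both sides, the barrier in electronic energy above the separated molecules in the gas phase comes to 22.0 kcal/mol at B3LYP-D3(BJ)/def2-SVP, 31.0 kcal/mol at M06-2X/6-311+G(d,p), 31.0 kcal/mol at ωB97X-D/6-311+G(d,p), 25.7 kcal/mol at ωB97X-D/def2-SVP and 31.7 kcal/mol at ωB97M-V/def2-TZVP.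

How far does each of these stand from the level of the geometries? Take them one at a time. With B3LYP-D3(BJ)/def2-SVP as the reference, M06-2X/6-311+G(d,p)//B3LYP-D3(BJ)/def2-SVP gives a barrier, counted from the separated molecules, that is 9.0 kcal/mol higher, in electronic energy in the gas phase. Here is the next one: with B3LYP-D3(BJ)/def2-SVP as the reference, ωB97X-D/6-311+G(d,p)//B3LYP-D3(BJ)/def2-SVP gives a barrier, counted from the separated molecules, that is 9.0 kcal/mol higher, in electronic energy in the gas phase. Then comes the third, on the basis set of the geometries: with B3LYP-D3(BJ)/def2-SVP as the reference, ωB97X-D/def2-SVP//B3LYP-D3(BJ)/def2-SVP gives a barrier, counted from the separated molecules, that is 3.7 kcal/mol higher, in electronic energy in the gas phase.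

What about the surroundings of the two molecules? You have two solvents here, each treated with two continuum models. Take the polar-named one of the pair as it comes. Going from the gas phase to a conductor-like polarizable continuum model of acetonitrile at B3LYP-D3(BJ)/def2-SVP, in electronic energy, raises the barrier, counted from the separated molecules, by 1.9 kcal/mol. Its second model tells you this: going from the gas phase to the SMD (solvation model based on density) continuum model of acetonitrile at B3LYP-D3(BJ)/def2-SVP, in electronic energy, raises the barrier, counted from the separated molecules, by 1.4 kcal/mol. Now the other solvent. Going from the gas phase to a conductor-like polarizable continuum model of toluene at B3LYP-D3(BJ)/def2-SVP, in electronic energy, raises the barrier, counted from the separated molecules, by 1.1 kcal/mol. Its second model gives the last entry: going from the gas phase to the SMD (solvation model based on density) continuum model of toluene at B3LYP-D3(BJ)/def2-SVP, in electronic energy, raises the barrier, counted from the separated molecules, by 1.1 kcal/mol.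

Where does the step lead? Look at the right-hand side of the drawing, `COC[CH:3]=[O:9]` and `C[C@H:7]([OH:1])CF`. The former H3 now sits on C7, and the former H9 sits on O1.

The step has a reaction energy of 10.4 kcal/mol in electronic energy between the minima at the two ends of the path at B3LYP-D3(BJ)/def2-SVP in the gas phase.

It also has a reaction energy of 8.2 kcal/mol in electronic energy between the minima at the two ends of the path at ωB97M-V/def2-TZVP//B3LYP-D3(BJ)/def2-SVP in the gas phase.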